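The forecaster could see the drawn structures, the list of bonds that change, and the level and medium of the calculation; it could see no energy, no length and no bond order. The reactant `C/[N:2]=[C:8](/C)[CH:5](N)[N:6](C)C` is an open chain. The imine nitrogen N2 is doubly bonded to C8, which bears a methyl group and is joined to C5. C5 carries a hydrogen, an amino group and the dimethylamino nitrogen N6. The product `C[N:2]1[C:8](C)([N:6](C)C)[CH:5]1N` is a three-membered ring of N2, C8 and C5, in which the dimethylamino group stands on C8. Read off the drawings, N6-C8 forms, C5-N2 forms and C5-N6 breaks, while C8-N2 drops to a single bond. The dimethylamino group therefore moves from one carbon to its neighbour, and the imine nitrogen closes onto the carbon that the group leaves.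

The forecaster reasoned that the bond from C5 to the dimethylamino nitrogen is an ordinary single bond in an uncharged molecule, so that nothing would help the group to depart. It thought that the group would have to be detached while only partly attached to its new carbon. The forecaster judged the geometry awkward as well, since the imine nitrogen should approach C5 while the migrating nitrogen reaches for C8. It expected the small ring and the loss of the double bond to make the product the less stable end of the path. The forecaster thought that lone-pair donation from the amino group on C5 would ease the departure only slightly. From all this it expected a costly step. It also expected a transition state that would look like the product, with the new ring bond already short and the breaking bond stretched.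

The first question for the calculation is the geometry of the saddle point, where the reacting atoms N2, C8, C5 and N6 form a ring of four atoms. The migrating nitrogen is found between its two carbons: the optimised structure has N6-C8 at 1.62 Å at the transition state, against N6-C8 at 1.44 Å at the product end of the path. The bond that the group gives up starts from C5-N6 at 1.48 Å at the reactant end of the path, and the saddle point shows C5-N6 at 2.17 Å at the transition state. For this breaking bond, the forecast of 2.05 Å for C5-N6 came out 0.12 Å too short, which counts as a hit. The ring closure is the remaining distance. The computed structure places C5-N2 at 2.39 Å, to be set beside C5-N2 at 1.46 Å at the product end of the path. The blind forecast of 1.85 Å for C5-N2 at the transition state came out 0.54 Å too short.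

How far each bond has come is a matter of bond orders; by bond order is meant the Wiberg bond order in the IAO basis, by charge the IAO charge, at B3LYP-D3(BJ)/def2-SVP. On this measure, N6-C8 stands at 68% of its change in bond order at the transition state, and C5-N6 stands at 72% of its change in bond order. For the ring bond, C5-N2 stands at 12% of its change in bond order. The sequence goes with these figures: along the path N6-C8 changes before C5-N2, and along the path C5-N6 changes before C5-N2. The motion across the saddle point, with a single imaginary frequency of 331i cm-1, can be divided among the same three bonds: N6-C8 makes up 62% of the stretching of the three forming and breaking bonds in the imaginary mode, and C5-N2 makes up 9% of the stretching of the three forming and breaking bonds in the imaginary mode. The imine nitrogen carries -0.28 e on N2 at the reactant end of the path and -0.56 e on N2 at the transition state. In the calculation, the path runs in one stage. Over the whole set, on average the three forming and breaking bonds stand at 51% of their change in bond order at the transition state. On the position of the saddle point along the path, the blind forecast that the transition state would be late does not hold: this is a central transition state.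

There remains the energy. As a convention, barriers are counted from the minimum at the reactant end of the path; unless something else is named they are given in electronic energy, in the gas phase, at ωB97M-V/def2-TZVP//B3LYP-D3(BJ)/def2-SVP. The ring product lies at an 8.5 kcal/mol reaction energy in electronic energy between the minima at the two ends of the path at ωB97M-V/def2-TZVP//B3LYP-D3(BJ)/def2-SVP in the gas phase. The geometry level itself yields a 63.2 kcal/mol barrier in electronic energy above the minimum at the reactant end of the path at B3LYP-D3(BJ)/def2-SVP in the gas phase. A second functional on the same structures returns a 68.2 kcal/mol barrier in electronic energy above the minimum at the reactant end of the path at M06-2X/def2-TZVP//B3LYP-D3(BJ)/def2-SVP in the gas phase. The reference value for the climb to the saddle point is a 66.9 kcal/mol barrier in electronic energy above the minimum at the reactant end of the path at ωB97M-V/def2-TZVP//B3LYP-D3(BJ)/def2-SVP in the gas phase. Set against that figure, the blind forecast of 43.0 kcal/mol for the barrier in electronic energy above the minimum at the reactant end of the path at ωB97M-V/def2-TZVP//B3LYP-D3(BJ)/def2-SVP in the gas phase came out 23.9 kcal/mol too low.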